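The question: for `c12c(cc(cc1)N1[C@H]3C[N:4](CC3)CC1)nccc2.[CH3:8][Cl:9]>>c1cnc2cc(N3CC[N@@+:4]4([CH3:8])CC[C@@H]3C4)ccc2c1.[Cl-:9]`, what is the barrier, and how long are N4-C8 and C8-Cl9 at the saddle? The forecaster could see the structures, the two bonds that change, the level and the medium; it could see no number of the calculation. N4 is a tertiary nitrogen with three ring carbons on it, and C8 is the carbon of the chloromethane. In the product N4 bears C8 as a fourth carbon and a positive charge, and Cl9 stands alone as chloride. N4-C8 forms and C8-Cl9 breaks. In kind, the step is a displacement of halide from an alkyl halide by a tertiary amine.

The forecaster reasoned that the three tied-back substituents of N4 would leave its lone pair exposed. It reasoned that little reorganisation would be needed at this nitrogen. The forecaster judged that the other nitrogen would not compete, and it expected a mild pull from that nitrogen to weaken N4 slightly. It thought that the large aromatic system would help to absorb the growing positive charge. It thought that the departing chloride could sit near the polarised hydrogens of the cage. The forecaster assumed that separating the charges would be costly. The forecaster concluded that this large amine would face a lower barrier than small amines would. The forecaster expected the carbon-chlorine bond to be much stretched at the transition state. It expected the new nitrogen-carbon bond to be fairly well formed, but it thought that bond would remain longer than in the finished ammonium ion.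

The neural network potential OrbMol v2 provided coordinates and energies. Barriers count from the complex of both partners, in gas-phase electronic energy, where nothing else is named. For the height of the step, the calculation gives a 28.3 kcal/mol barrier. The blind guess of 22.0 kcal/mol for the barrier turned out 6.3 kcal/mol too low. The barrier comes from one initial conformer.

Wiberg bond orders and charges are those of GFN2-xTB. The saddle point has N4-C8 with a bond order of 0.41 at the transition state and C8-Cl9 with a bond order of 0.52. The substrate has given up charge at the saddle point, and the chloromethane has taken up charge at the saddle point.

For the new bond, the optimised structures show N4-C8 of length 1.51 Å at the product end and N4-C8 measuring 1.92 Å at the saddle. The guess of 2.02 Å for N4-C8 came out 0.10 Å too long. For the bond to chlorine, the computed values are C8-Cl9 measuring 1.79 Å at the path's reactant end and C8-Cl9 measuring 2.31 Å in the transition structure. The forecast of 2.38 Å for C8-Cl9 lay 0.07 Å too long. The potential was built to copy ωB97M-V in def2-TZVPD.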